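`COC(=O)C[C:3](=O)[C:7]1(C)[CH:5]=[CH:2][CH:8]=[CH:9]1`

Start with the ring carbon C7. It carries a methyl group and an acyl chain, and it has no hydrogen. The chain begins at the ketone carbon C3, then runs through a methylene to a methyl ester. On either side of C7 in the five-membered ring stand C5 and C9, each with one hydrogen. C5 is double-bonded to C2, and C9 is double-bonded to C8.

The reaction as drawn is `COC(=O)C[C:3](=O)[C:7]1(C)[CH:5]=[CH:2][CH:8]=[CH:9]1>>COC(=O)C[C:3](=O)[C@@H:5]1[C:7](C)=[CH:9][CH:8]=[CH:2]1`.

On the right, C3 is bonded to C5, C5 keeps its hydrogen, and the methyl group stays on C7. So C3-C5 forms and C3-C7 breaks. In the ring, C7-C9 rises to a double bond and C2-C8 rises to a double bond. C5-C2 drops to a single bond and C8-C9 drops to a single bond.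

The step drawn here, read from left to right, is a [1,5]-sigmatropic shift of an acyl group around a cyclopentadiene ring.

As a synthetic chemist, I want a number for this step, and every barrier belongs to some level. The saddle point and the minima on both sides were optimised at B3LYP-D3(BJ)/def2-SVP in gas phase. Every other level here is a single point on those geometries. How high is the barrier for carrying the acyl group across? How far does that number differ from level to level? And how do the two ends of the path compare at each level?

Energies are given in electronic energy at B3LYP-D3(BJ)/def2-SVP in the gas phase and a barrier is counted from the reactant at its lowest located minimum, unless something else is named.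

Take the shifts before the barriers. Two of the other levels change the basis set only, the next changes the functional only, and the last changes both.

For the opening pair of levels, in electronic energy in the gas phase, the change from B3LYP-D3(BJ)/def2-SVP to B3LYP-D3(BJ)/6-31G(d)//B3LYP-D3(BJ)/def2-SVP moves the barrier, counted from the reactant at its lowest located minimum, by 0.6 kcal/mol: the two values count as about the same. Likewise, in electronic energy in the gas phase, the change from B3LYP-D3(BJ)/def2-SVP to B3LYP-D3(BJ)/def2-TZVP//B3LYP-D3(BJ)/def2-SVP moves the barrier, counted from the reactant at its lowest located minimum, by 0.6 kcal/mol: the two values count as about the same.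

Turning to the third level, in electronic energy in the gas phase, the change from B3LYP-D3(BJ)/def2-SVP to ωB97X-D/def2-SVP//B3LYP-D3(BJ)/def2-SVP raises the barrier, counted from the reactant at its lowest located minimum, by 1.9 kcal/mol. Finally, in electronic energy in the gas phase, the change from B3LYP-D3(BJ)/def2-SVP to M06-2X/6-311+G(d,p)//B3LYP-D3(BJ)/def2-SVP raises the barrier, counted from the reactant at its lowest located minimum, by 2.1 kcal/mol.

Now the barriers themselves, in the same order. Carrying the acyl group from C7 to C5 takes a 27.9 kcal/mol barrier above the reactant at its lowest located minimum, in electronic energy at B3LYP-D3(BJ)/def2-SVP in the gas phase. The first single point gives a 28.5 kcal/mol barrier above the reactant at its lowest located minimum, in electronic energy at B3LYP-D3(BJ)/6-31G(d)//B3LYP-D3(BJ)/def2-SVP in the gas phase. Next in line stands a 28.5 kcal/mol barrier above the reactant at its lowest located minimum, in electronic energy at B3LYP-D3(BJ)/def2-TZVP//B3LYP-D3(BJ)/def2-SVP in the gas phase. The third single point gives a 29.8 kcal/mol barrier above the reactant at its lowest located minimum, in electronic energy at ωB97X-D/def2-SVP//B3LYP-D3(BJ)/def2-SVP in the gas phase. The list closes with a 30.0 kcal/mol barrier above the reactant at its lowest located minimum, in electronic energy at M06-2X/6-311+G(d,p)//B3LYP-D3(BJ)/def2-SVP in the gas phase.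

That leaves the two ends of the path, with the acyl group on C7 in one and on C5 in the other. The calculation puts the step at a -3.2 kcal/mol reaction energy between the reactant and the product, each at its lowest located minimum, in electronic energy at B3LYP-D3(BJ)/def2-SVP in the gas phase. The first single point gives a -3.0 kcal/mol reaction energy between the reactant and the product, each at its lowest located minimum, in electronic energy at B3LYP-D3(BJ)/6-31G(d)//B3LYP-D3(BJ)/def2-SVP in the gas phase. Next comes a -3.0 kcal/mol reaction energy between the reactant and the product, each at its lowest located minimum, in electronic energy at B3LYP-D3(BJ)/def2-TZVP//B3LYP-D3(BJ)/def2-SVP in the gas phase. The third single point gives a -3.0 kcal/mol reaction energy between the reactant and the product, each at its lowest located minimum, in electronic energy at ωB97X-D/def2-SVP//B3LYP-D3(BJ)/def2-SVP in the gas phase. The final entry is a -1.5 kcal/mol reaction energy between the reactant and the product, each at its lowest located minimum, in electronic energy at M06-2X/6-311+G(d,p)//B3LYP-D3(BJ)/def2-SVP in the gas phase.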